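`COCC[S@H+:5][Si-:3](C)C`

Reading the left side as drawn, S5 carries a methoxyethyl chain, whose oxygen stands two carbons away from it, along with the hydrogen H5, and S5 is bonded to Si3, which carries two methyl groups. The reaction as drawn is `COCC[S@H+:5][Si-:3](C)C>>COCC[S:5][SiH:3](C)C`. The step drawn here, read from left to right, is a shift of a hydrogen from sulfur to silicon in the Lewis adduct of a silylene with a single thiol molecule, the second half of the insertion into the S-H bond, computed in the gas phase. The molecule on the left is a single species holding both formal charges, plus on S5 and minus on Si3, so the whole is neutral. The molecule on the right is one neutral species with no formal charge on any atom. One bond is new on the product side: Si3-H5. One bond is gone: S5-H5. H5 is the one atom that changes partners. Counting drawn bonds, S5 has three on the left and two on the right, and Si3 has three on the left and four on the right. Both reaction energies are taken between the reactant and the product, each at its lowest located minimum, the reactant side's energy being taken off the product side's; in this class one molecule becomes another; the geometries, the harmonic frequencies and the energies all come from one level, B3LYP-D3(BJ)/def2-SVP in the gas phase. This step has an electronic reaction energy of -50.3 kcal/mol; with zero-point energy it stands at -49.6 kcal/mol: a correction of +0.7 kcal/mol. Zero-point energy is what vibrations hold even at absolute zero, and the correction is its change from the reactant side to the product side; as many molecules leave as entered, and what changes is how stiff the vibrations are. Class aside, over 17,607 computed steps in which one molecule becomes another, none larger than 26 non-hydrogen atoms, the median of the corrections is 0.0 kcal/mol and four in five fall between -0.9 kcal/mol and +1.9 kcal/mol; where no class is known, the rule by the count of molecules adds nothing to the electronic reaction energy; keep a margin of 1.9 kcal/mol. In this class by itself 141 steps are counted: a median correction of +0.8 kcal/mol, with four in five from +0.7 kcal/mol to +1.0 kcal/mol; the step told here stands at the lower end of that range. To estimate the reaction energy with zero-point energy of a further step of this class, add 0.8 kcal/mol to its electronic reaction energy and allow a margin of 0.2 kcal/mol (how far that range reaches from its median: at least four in five of the counted steps stay within that margin); the margins told here describe the correction's spread, not the reaction energy's accuracy. On this step the rule by the count of molecules adds nothing: -50.3 kcal/mol against -49.6 kcal/mol computed, 0.7 kcal/mol apart, inside the count's margin of 1.9 kcal/mol. The class's rule yields -50.3 kcal/mol plus 0.8 kcal/mol, that is -49.5 kcal/mol, and leaves 0.1 kcal/mol to the computed -49.6 kcal/mol: inside the class's margin of 0.2 kcal/mol; here the class's rule comes nearer.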